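Which bonds have to be made and broken, and between which labelled atoms, in `[CH2:1]=[CH:3][CH:2]=[CH2:9].C[N:7]=[O:8]>>C[N:7]1[CH2:1][CH:3]=[CH:2][CH2:9][O:8]1`?

As drawn, from left to right, this step is a hetero-Diels-Alder reaction of a diene with a heterodienophile.

What are the two molecules? The diene is butadiene, an open chain of four carbons. Its double bonds are C1-C3 and C2-C9, and the single bond C3-C2 joins them. The heterodienophile is nitrosomethane, a methyl group on N7 with the double bond N7-O8 running to the oxygen.

What do the reacting atoms carry? C1 and C9 are the two methylene ends of the chain, each with two hydrogens. C3 and C2 are the inner carbons, each with one hydrogen. None of the four carbons of the diene bears a substituent. N7 bears the methyl group, and O8 is bonded to N7 alone. Neither molecule carries a formal charge as drawn.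

Which bonds are new? Two bonds form. C1-N7 forms between one methylene end and the nitrogen, and C9-O8 forms between the other methylene end and the oxygen.

Which of the existing bonds change? C1-C3 drops to a single bond, and so does C2-C9. C3-C2 rises to a double bond. N7-O8 drops to a single bond, and the nitrogen and oxygen stay bonded to each other. No bond breaks.

What is new in the product? It has a six-membered ring holding both heteroatoms side by side, with one carbon-carbon double bond opposite them. The methyl group stays on the ring nitrogen.

The geometries come from B3LYP-D3(BJ)/def2-SVP; the barriers, electronic energies in the gas phase, count from the separated molecules. At B3LYP/def2-SVP this step's barrier is 10.4 kcal/mol, at B3LYP-D3(BJ)/def2-SVP 4.5 kcal/mol: a move by -5.9 kcal/mol. Its class, 638 steps computed alike, has a median of -7.2 kcal/mol for that change, with eight of ten from -8.9 kcal/mol to -6.0 kcal/mol: this step lies over the upper end of that span. A next step of this class computed alike: its barrier at B3LYP/def2-SVP plus the class's median, give or take 1.7 kcal/mol, is what to expect at B3LYP-D3(BJ)/def2-SVP: it held in eight of ten or more of these steps. Held against this step: the sum, 3.2 kcal/mol, lies 1.3 kcal/mol from the barrier at B3LYP-D3(BJ)/def2-SVP, 4.5 kcal/mol: inside the allowance. This step's barrier is better taken from ωB97M-V/def2-TZVP, which on the same geometries gives 13.8 kcal/mol.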